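Which bonds change when acetic acid meets a small partner with three nitrogen atoms, and how does the barrier of that step compare between two kinds of calculation? As drawn, the step is `C[C:2](O)=[O:9].N/[N:1]=[CH:7]/N>>C[C@:2]1(O)[O:9][C@H:7](N)[N:1]1N`: C2 carries a methyl group, a hydroxyl group and a double bond to O9, while C7 carries one hydrogen, an amino group and a double bond to N1, and N1 carries a second amino group. Sorted by what happens to the bonds, this step stands with steps that start from two molecules, from a public data set, recomputed alike, in which likewise a carbon-nitrogen bond forms, a carbon-oxygen bond forms, a carbon-nitrogen double bond becomes a single bond and a carbon-oxygen double bond becomes a single bond. For the class it counts which bonds change and which of them share an atom, nothing else in the molecules; no member has more than 9 non-hydrogen atoms. The first molecule is acetic acid, `C[C:2](=[O:9])O`, and its carbonyl group is the unit that reacts. The second molecule, `N/[CH:7]=[N:1]/N`, is an open chain of four non-hydrogen atoms with its double bond in the middle. Between the molecules, C2-N1 forms and O9-C7 forms, the acid carbon joining the nitrogen and the carbonyl oxygen joining the carbon of the partner. Within them, C2-O9 drops to a single bond and C7-N1 drops to a single bond. At the saddle point the reacting atoms form a ring of four atoms. The product, `C[C@:2]1(O)[O:9][C@H:7](N)[N:1]1N`, is new in its four-membered ring, in which C2 bears the methyl and hydroxyl groups, C7 bears a hydrogen and an amino group, N1 bears an amino group, and O9 bears nothing beyond its two ring bonds. Geometries from B3LYP-D3(BJ)/def2-SVP; on them electronic energies in the gas phase, barriers from the separated molecules. At B3LYP-D3(BJ)/def2-SVP this step's barrier is 41.8 kcal/mol, at ωB97M-V/def2-TZVP 43.4 kcal/mol: a move by +1.6 kcal/mol. The 88 steps of its class computed alike show +1.0 kcal/mol in the median for that change, eight of ten between -0.4 kcal/mol and +2.4 kcal/mol: this step lies inside that span. The class moves by +1.0 kcal/mol in the median, by less than its allowance; on a single step the median may help or not; what carries over to a next step computed alike is the barrier at B3LYP-D3(BJ)/def2-SVP plus the class's median, with an allowance of 1.4 kcal/mol, as an estimate of the barrier at ωB97M-V/def2-TZVP: it held in eight of ten or more of these steps. 1.6 kcal/mol is this step's miss with nothing added, 0.6 kcal/mol its miss with the median added (41.8 kcal/mol gives 42.8 kcal/mol, against 43.4 kcal/mol at ωB97M-V/def2-TZVP); the second is within the allowance. This step is one of the 88 steps counted.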